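Consider the reactant end of the path, before any bond has started to change. The step as drawn is `Br[C@@H:6]1[CH2:2][C:9](c2ccccc2)=[N:8]1>>Br/[CH:6]=[N:8]/[C:9](c1ccccc1)=[CH2:2]`, and its two ends are the molecules `Br[C@@H]1CC(c2ccccc2)=N1` and `C=C(/N=C/Br)c1ccccc1`. As drawn, from left to right, this step is a four-electron ring opening of a 1-azetine.

At this end the molecule is a four-membered ring of three carbons and one nitrogen, running through C6, C2, C9 and N8 and back to C6. C9 and N8 share the double bond of the ring. The other three ring bonds are single: C6 to C2, C2 to C9, and N8 to C6. C6 carries a bromine and one hydrogen, and it is the stereocentre of the drawing. C2 is a methylene group lying between C6 and C9. C9 carries a phenyl group, attached directly to the carbon of the double bond. N8 bears no substituent. The bromine therefore stands on one end of the bond that is to break, the methylene group is the other end of that bond, and the phenyl group stands on the carbon next to the methylene group.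

Now the bonds themselves. C2-C6 breaks, and the ring opens there. C2-C9 rises to a double bond. N8-C6 rises to a double bond. C9-N8 drops to a single bond. Read as pairs of electrons, the pair of C2-C6 and the second pair of C9-N8 are the ones that move.

The product end is an open chain with a double bond at each end and a single bond in the middle. The substituents stay on their atoms: bromine and hydrogen on C6, the phenyl group on C9, two hydrogens on C2, which is now a terminal methylene group. The stereocentre at C6 is gone, and the drawing fixes the C6-N8 double bond with bromine and C9 on opposite sides. Along the chain, C6 is joined to N8, N8 to C9, and C9 to C2; C2 and C6, neighbours in the reactant, are the two chain ends of the product.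

Counted from the minimum at the reactant end of the path, the energies are electronic, at B3LYP-D3(BJ)/def2-SVP in the gas phase; how far a bond has come is measured by the share made of its change in Wiberg bond order from end to end of the path. This step's barrier is 31.0 kcal/mol and its reaction energy -3.1 kcal/mol. The saddle point has C2-C6 at 2.09 Å (bond order 0.55). 47%: so far the breaking bond has come at the saddle point; over 284 steps of the class, computed alike, the median is 46%, and the middle eight tenths run from 44% to 50%: this step lies inside that span. Of these steps the half with a reaction energy of -6.2 kcal/mol or under has its saddle points at a median of 45%, the other half at 47%: in this class the bonds have come less far at the saddle points of the more downhill steps; this step is of the less downhill half. Its class beside two others computed alike, in the order of their median reaction energies; each gives that median and the median of how far the bonds have come at the saddle points: 1,461 steps of the kind a 1,3-dipolar cycloaddition of a nitrile oxide to an alkene: -34.6 kcal/mol, 26%; 45 steps of the kind a 1,3-dipolar cycloaddition of an azimine to an alkene: -26.9 kcal/mol, 39%; this step's own class, 284 steps: -6.2 kcal/mol, 46%. Within 4 points of the median of this step's class: there lie eight of ten or more of its steps, and so much a next step of the class has to allow for; less far the more downhill that next step is. At the more reliable ωB97M-V/def2-TZVP the median reaction energy for the 1,3-dipolar cycloaddition of a nitrile oxide to an alkene would be about -45 kcal/mol in place of -34.6 kcal/mol.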